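One bond has to be made and one has to be broken in `COc1cccc([C:1]([O:6][CH2:4][CH:2]=[CH2:5])=[CH2:8])c1>>COc1cccc([C:1](=[O:6])[CH2:8][CH2:5][CH:2]=[CH2:4])c1`: C8-C5 forms and O6-C4 breaks. Around them the drawing moves the double bonds: C1-O6 rises to a double bond and C4-C2 rises to a double bond, while C8-C1 drops to a single bond and C2-C5 drops to a single bond. The aryl ring with its methoxy group stands on C1 on both sides of the arrow. The step drawn here, read from left to right, is a Claisen-type [3,3]-sigmatropic rearrangement of an allyl vinyl or allyl aryl ether, sulfide or amine.

Where does the path come from? The saddle point and the minima on both sides were optimised at B3LYP-D3(BJ)/def2-SVP in gas phase, and at that saddle point the reacting atoms form a ring of six atoms, in the shape of a boat. Every other level named below is a single point on those structures.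

How far does the barrier of this step differ from level to level, and how far does its reaction energy? What follows is electronic energy at B3LYP-D3(BJ)/def2-SVP in the gas phase, with each barrier counted from the reactant at its lowest located minimum, wherever nothing else is named.

The shifts come ahead of the barriers themselves. One other level keeps the functional of the geometry's own level, and there in electronic energy in the gas phase, the change from B3LYP-D3(BJ)/def2-SVP to B3LYP-D3(BJ)/6-31G(d)//B3LYP-D3(BJ)/def2-SVP lowers the barrier, counted from the reactant at its lowest located minimum, by 1.6 kcal/mol. Three levels use a second functional, and for the first of them in electronic energy in the gas phase, the change from B3LYP-D3(BJ)/def2-SVP to M06-2X/6-31G(d)//B3LYP-D3(BJ)/def2-SVP raises the barrier, counted from the reactant at its lowest located minimum, by 6.6 kcal/mol. With the next basis set of that row, in electronic energy in the gas phase, the change from B3LYP-D3(BJ)/def2-SVP to M06-2X/6-311+G(d,p)//B3LYP-D3(BJ)/def2-SVP raises the barrier, counted from the reactant at its lowest located minimum, by 6.1 kcal/mol. For the third of the three, in electronic energy in the gas phase, the change from B3LYP-D3(BJ)/def2-SVP to M06-2X/def2-TZVP//B3LYP-D3(BJ)/def2-SVP raises the barrier, counted from the reactant at its lowest located minimum, by 7.1 kcal/mol. A third functional stands at the end of the row, and there in electronic energy in the gas phase, the change from B3LYP-D3(BJ)/def2-SVP to ωB97M-V/def2-TZVP//B3LYP-D3(BJ)/def2-SVP raises the barrier, counted from the reactant at its lowest located minimum, by 6.1 kcal/mol.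

Now the barriers, in the same order, with the geometry's own level at the head. The step faces a barrier of 27.7 kcal/mol at B3LYP-D3(BJ)/def2-SVP in the gas phase, in electronic energy, above the reactant at its lowest located minimum. Next comes a barrier of 26.1 kcal/mol at B3LYP-D3(BJ)/6-31G(d)//B3LYP-D3(BJ)/def2-SVP in the gas phase, in electronic energy, above the reactant at its lowest located minimum. The levels of the second functional open with a barrier of 34.3 kcal/mol at M06-2X/6-31G(d)//B3LYP-D3(BJ)/def2-SVP in the gas phase, in electronic energy, above the reactant at its lowest located minimum. They continue with a barrier of 33.8 kcal/mol at M06-2X/6-311+G(d,p)//B3LYP-D3(BJ)/def2-SVP in the gas phase, in electronic energy, above the reactant at its lowest located minimum. Their row ends with a barrier of 34.8 kcal/mol at M06-2X/def2-TZVP//B3LYP-D3(BJ)/def2-SVP in the gas phase, in electronic energy, above the reactant at its lowest located minimum. The third functional comes out with a barrier of 33.8 kcal/mol at ωB97M-V/def2-TZVP//B3LYP-D3(BJ)/def2-SVP in the gas phase, in electronic energy, above the reactant at its lowest located minimum.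

What of the step as a whole, from `C=CCOC(=C)c1cccc(OC)c1` to `C=CCCC(=O)c1cccc(OC)c1`? The geometry's own level stands at the head again, with a reaction energy of -21.9 kcal/mol at B3LYP-D3(BJ)/def2-SVP in the gas phase, in electronic energy, between the reactant and the product, each at its lowest located minimum. Next comes a reaction energy of -22.7 kcal/mol at B3LYP-D3(BJ)/6-31G(d)//B3LYP-D3(BJ)/def2-SVP in the gas phase, in electronic energy, between the reactant and the product, each at its lowest located minimum. The second functional opens with a reaction energy of -21.5 kcal/mol at M06-2X/6-31G(d)//B3LYP-D3(BJ)/def2-SVP in the gas phase, in electronic energy, between the reactant and the product, each at its lowest located minimum. It continues with a reaction energy of -20.9 kcal/mol at M06-2X/6-311+G(d,p)//B3LYP-D3(BJ)/def2-SVP in the gas phase, in electronic energy, between the reactant and the product, each at its lowest located minimum. Its row ends with a reaction energy of -19.5 kcal/mol at M06-2X/def2-TZVP//B3LYP-D3(BJ)/def2-SVP in the gas phase, in electronic energy, between the reactant and the product, each at its lowest located minimum. The third functional comes out with a reaction energy of -21.7 kcal/mol at ωB97M-V/def2-TZVP//B3LYP-D3(BJ)/def2-SVP in the gas phase, in electronic energy, between the reactant and the product, each at its lowest located minimum.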